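Which bonds does this step make and break, and what correction does its reaction energy carry? Two molecules stand on the left of the drawing. In the nitrile sulfide `FC(F)(F)[C:6]#[N+:3][S-:4]`, the trifluoromethyl group sits on C6, C6 is triply bonded to N3, and the drawing puts a formal plus charge on N3 and a formal minus charge on S4. The ketone `COC[C:2](c1ncco1)=[O:1]` has C2 as its carbonyl carbon and O1 as its carbonyl oxygen; on C2 sit a methoxymethyl group and an oxazole ring, which is attached through the ring carbon that lies between its nitrogen and its oxygen. One molecule stands on the right: `COC[C@@:2]1(c2ncco2)[C:6](C(F)(F)F)=[N:3][S:4][O:1]1`.

As drawn, from left to right, this step is a 1,3-dipolar cycloaddition of a nitrile sulfide to a carbonyl group. This way round is one of two ways in which these two partners could add; calculation alone does not settle which way such partners take in an experiment.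

Two bonds form, C6-C2 and S4-O1. The first of these joins the carbon end of the nitrile sulfide to the carbonyl carbon, and the second joins its sulfur end to the carbonyl oxygen. C2-O1 drops to a single bond. C6-N3, triple on the left, is drawn double on the right. The product is drawn with no formal charges, those on N3 and S4 being gone. The new ring has five members: C2, C6, N3, S4 and O1. Within it, the trifluoromethyl group on C6 and the two groups on C2 stand on neighbouring ring atoms. C2 is a stereocentre of the product as drawn.

A single level serves throughout, B3LYP-D3(BJ)/def2-SVP in the gas phase, for geometries and harmonic frequencies too; the class is one in which two molecules become one; each reaction energy is the difference between the separate, relaxed molecules of the two sides: what the product side has, less what the reactant side has; each species counts as an ideal gas at 1 atm, 298.15 K. The correction of this step is +16.7 kcal/mol: its reaction energy is -22.7 kcal/mol in electronic energy and -6.0 kcal/mol in free energy. Two molecules end as one, so free motion has turned into vibration: the entropy term alone comes to +15.0 kcal/mol; zero-point energy and thermal enthalpy make up the other +1.7 kcal/mol of the correction. Taking every class together, over 22,021 computed steps in which two molecules become one, none larger than 28 non-hydrogen atoms, around a median of +18.1 kcal/mol, four in five of the corrections lie from +16.1 kcal/mol to +19.7 kcal/mol; for a similar step of a class not counted here: add 18.1 kcal/mol to its electronic reaction energy; margin 2.0 kcal/mol. That margin comes from the classes counted, most of them cycloadditions, and does not hold for every class: many steps that join two molecules add only about 15 kcal/mol. Narrowed to this class (63 counted steps) the median correction is +17.1 kcal/mol and four in five fall between +15.7 kcal/mol and +18.1 kcal/mol; the step told here stands inside that range. To estimate the reaction energy in free energy of a further step of this class, add 17.1 kcal/mol to its electronic reaction energy and allow 1.4 kcal/mol, that range's farthest reach from its median; such a margin covers the correction alone and says nothing of how accurate either reaction energy is. On this step the coarser rule gives -4.6 kcal/mol against -6.0 kcal/mol computed: 1.4 kcal/mol apart, inside the coarser rule's margin of 2.0 kcal/mol. By the class's median, -22.7 kcal/mol plus 17.1 kcal/mol, the estimate for this step is -5.6 kcal/mol: a gap of 0.4 kcal/mol to the computed -6.0 kcal/mol, inside the class's margin of 1.4 kcal/mol; on this step the class's rule is the closer of the two. B3LYP-D3(BJ)/def2-SVP puts this step's electronic reaction energy too high: on the same geometries ωB97M-V/def2-TZVP gives -35.3 kcal/mol.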